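Exam question: which bonds change in `N#Cc1ccc([C@@H:5]2[CH2:3][C:1](=O)[CH2:7]2)cc1>>N#Cc1ccc([CH:5]=[CH2:7])cc1.O=[C:1]=[CH2:3]`, and how high is the barrier of this step?

Two bonds have to break, C3-C5 and C7-C1, and what is made is double-bond order at two others: C3-C1 rises to a double bond and C5-C7 rises to a double bond.

The reactant `N#Cc1ccc([CH:5]2[CH2:3][C:1](=O)[CH2:7]2)cc1` is a cyclobutanone, a four-membered carbon ring that holds a ketone carbonyl group. Opposite the carbonyl carbon stands a ring carbon bearing an aryl ring, and that aryl ring carries a cyano group in the para position. In the labels, C1 is the carbonyl carbon and C5 is the methine carbon bearing the aryl group. C3 and C7 are the two methylene carbons, each bonded to both C1 and C5, and they are alike as drawn. The ring runs from C1 to C3, on to C5, on to C7 and back to C1, so C3-C5 and C7-C1 are opposite edges of it.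

With C3-C5 and C7-C1 broken, the ring opens into two fragments of two carbons each. One fragment holds C1, its oxygen and C3. This is ketene, `[CH2:3]=[C:1]=O`, and C1 now carries two double bonds, one to oxygen and one to C3. The other fragment holds C5, C7 and the aryl group. This is the styrene `[CH2:7]=[CH:5]c1ccc(C#N)cc1`, in which C7 is a terminal methylene and C5 keeps its bond to the aryl ring.

No hydrogen moves: C3 and C7 keep two hydrogens each, and C5 keeps its one. The cyano group and the aryl ring are drawn alike on both sides, and no atom bears a formal charge on either side. One molecule gives two, and read from right to left the same equation joins ketene to the vinyl group of the styrene.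

No structure was relaxed in a solvent: each number there rests on single points at the gas-phase geometries and is set against the gas phase; energies are electronic, at B3LYP-D3(BJ)/def2-SVP, the barrier counted from the minimum at the reactant end of the path; 0.5 kcal/mol or less counts as about the same.

In the calculation, this cleavage of the ring has a barrier of 40.6 kcal/mol in the gas phase.

With the conductor-like model, acetonitrile lowers the barrier by 1.4 kcal/mol; toluene lowers it by 0.7 kcal/mol.

With SMD, acetonitrile lowers the barrier by 0.3 kcal/mol; toluene raises it by 0.7 kcal/mol: the first counts as about the same as in the gas phase.

The two continuum models part most for toluene: SMD gives a barrier 1.4 kcal/mol higher than the conductor-like model.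

By charge is meant the IAO charge.

The labelled atoms are the ring carbons of the drawn reactant, namely the carbonyl carbon C1, the methylene carbons C3 and C7 and the aryl-bearing carbon C5; C3-C5 and C7-C1 break, and C3-C1 and C5-C7 each rises to a double bond.

At the transition state the labelled atoms bear about as much charge, signs aside, as at the reactant end of the path.

Take 100 steps computed alike whose labelled atoms bear about as much charge, signs aside, at the transition state: acetonitrile in the conductor-like model lowers the barrier in 51 of them, leaves it about the same in 33 and raises it in 16; this step is among the 51 with the lower barrier; in SMD acetonitrile leaves this step's barrier about the same.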